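The bonds to be broken, and those to be made double, carry their atom labels in the reaction as drawn: `C/N=[C:9]1\[O:2][CH2:6][CH2:4]1>>CN=[C:9]=[O:2].[CH2:6]=[CH2:4]`. A class here gathers steps in which the same bonds change; in this step a carbon-carbon bond breaks, a carbon-oxygen bond breaks, a carbon-carbon single bond becomes a double bond and a carbon-oxygen single bond becomes a double bond; its fellow members are steps that start from one molecule, from two public data sets, recomputed here. Of a structure only the changing bonds, and which of them have an atom in common, decide on membership; 9 non-hydrogen atoms is the largest member's size.

The reactant is a cyclic imidate built on an oxetane, a ring of four atoms that runs C9, O2, C6, C4 and back to C9. C6 and C4 are methylene carbons, each with two hydrogens. C9 bears no hydrogen: inside the ring it is bonded to O2 and to C4, and outside the ring it is double-bonded to a nitrogen. That nitrogen carries a methyl group, and in the drawing the methyl group stands on the same side of the carbon-nitrogen double bond as O2. The ring comes apart at two opposite edges: C9-C4 breaks and C6-O2 breaks. No bond forms between atoms that were apart in the reactant. The two ring bonds that remain, C4-C6 and C9-O2, each rise to a double bond. One molecule becomes two: methyl isocyanate, with C9 now bearing just two neighbours, the nitrogen and O2, and ethylene, with C4 and C6 each bearing two hydrogens and one carbon neighbour.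

Counted from the minimum at the reactant end of the path: electronic energies, gas phase, geometries from B3LYP-D3(BJ)/def2-SVP throughout. Between B3LYP-D3(BJ)/def2-SVP and ωB97M-V/def2-TZVP this step's barrier moves by +5.4 kcal/mol: from 52.4 kcal/mol to 57.8 kcal/mol. Of its class 99 steps are computed alike: for them that move has a median of +3.8 kcal/mol, and eight of ten lie between +1.7 kcal/mol and +5.4 kcal/mol: this step lies at the upper edge of that span. Add the class's median to a barrier at B3LYP-D3(BJ)/def2-SVP: in eight of ten or more of these steps the sum lay within 2.1 kcal/mol of the barrier at ωB97M-V/def2-TZVP; on a next step of the class allow for as much. Left as it stands, this step's 52.4 kcal/mol at B3LYP-D3(BJ)/def2-SVP lies 5.4 kcal/mol from its barrier at ωB97M-V/def2-TZVP; the class's median added gives a sum of 56.2 kcal/mol, 1.6 kcal/mol away: within the allowance. This step is itself among the 99 steps counted.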